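Start with the groups on the reacting atoms, as the step is drawn: `COC(=O)[C:1]#[N+:9][S-:2].COC(=O)[C:8](C1CC1)=[O:6]>>COC(=O)[C:1]1=[N:9][S:2][O:6][C@@:8]1(C(=O)OC)C1CC1`. As drawn, from left to right, this step is a 1,3-dipolar cycloaddition of a nitrile sulfide to a carbonyl group. This way round is one of two ways in which these two partners could add; calculation alone does not settle which way such partners take in an experiment.

What do you see on the left? The nitrile sulfide is a short chain. C1 carries a methyl ester group and is joined by a triple bond to N9, which bears a formal positive charge. N9 is bonded to the terminal S2, which bears a formal negative charge. In the other partner, the carbonyl group lies between C8 and O6. C8 carries a cyclopropyl ring and a methyl ester group of its own, and the ester's carbonyl carbon is bonded directly to C8.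

And on the right? The product is a single neutral molecule with a five-membered ring. Its ring atoms, in order, are C1, N9, S2, O6 and C8.

Which bonds are new? C1-C8 forms and S2-O6 forms, and these two bonds close the ring. Which are gone? No bond is lost outright, but two multiple bonds change: C1-N9, triple on the left, is a double bond in the product, and C8-O6 drops to a single bond. The formal charges on N9 and S2 are gone.

What sits at C8 now? It bears O6, C1, the ester group and the cyclopropyl ring, and the product is drawn with one defined configuration at that centre.

Both levels are run on one set of geometries, from B3LYP-D3(BJ)/def2-SVP; the energies are electronic, in the gas phase; a reaction energy is the difference between the separate, relaxed molecules of the two sides. From B3LYP/def2-SVP to B3LYP-D3(BJ)/def2-SVP this step's reaction energy goes from -7.7 kcal/mol to -18.0 kcal/mol; that is a shift of -10.3 kcal/mol. For this class (67 counted steps), the shift has its median at -7.3 kcal/mol; -9.4 kcal/mol to -5.6 kcal/mol holds eight of ten; this step is not among those counted; it lies under that span. On a further step of the class, take 7.3 kcal/mol off its reaction energy at B3LYP/def2-SVP to estimate the one at B3LYP-D3(BJ)/def2-SVP; 2.1 kcal/mol is the margin (how far that span reaches from its median); such a margin covers the move from one level to the other and says nothing of the error left at the second. This step by the rule: -7.7 kcal/mol less 7.3 kcal/mol comes to -15.0 kcal/mol; at B3LYP-D3(BJ)/def2-SVP the calculation gives -18.0 kcal/mol; the two values lie 3.0 kcal/mol apart, outside the margin; taken over unchanged, the value at B3LYP/def2-SVP would lie 10.3 kcal/mol from the one at B3LYP-D3(BJ)/def2-SVP. For steps of this kind the more reliable ωB97M-V/def2-TZVP puts the reaction energy about 10 kcal/mol lower than B3LYP-D3(BJ)/def2-SVP does, which would make it about -28 kcal/mol for this step.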